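`Cc1ccc([C:6]([C@@H](c2ccccc2)c2ccccn2)=[O:5])cc1.[RuH2:3]<-1<-2(<-[P](CC[NH:4]2CC[P]1(C)C)(C)C)<-[C-]#[O+]`

I start with what stays the same. On both sides Ru3-N4 holds, a second hydride sits on the metal, and both rings stay on the carbon beside C6. Now I look at the step itself. `Cc1ccc([C:6]([C@@H](c2ccccc2)c2ccccn2)=[O:5])cc1.[RuH2:3]<-1<-2(<-[P](CC[NH:4]2CC[P]1(C)C)(C)C)<-[C-]#[O+]>>Cc1ccc([C@H:6]([C@@H](c2ccccc2)c2ccccn2)[O-:5])cc1.[RuH+:3]<-1<-2(<-[C-]#[O+])<-[NH:4](CC[P]2(C)C)CC[P]1(C)C`

What happens here is the shift of a hydride from a pincer complex of ruthenium to a carbonyl group, as far as the ion pair. At the start Ru3 bears carbon monoxide and an amine pincer with two dimethylphosphino arms. The neural network potential OrbMol v2 produced the coordinates and energies. The ketone has a ring with a methyl group on C6. At the start the two molecules lie together as one complex. Only this one step of the cycle was computed. H3 is the hydride I follow. As drawn, C6-H3 forms, and Ru3-H3 breaks. The drawing leaves it out, but at the end H3 is still held by Ru3 as well. At the end H4 is still on N4 and holds O5, and the two ions lie together as a pair.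

The forecaster was given the structures, the type of step, the method and a remark on the start, and no number. The forecaster judged that the hydrides on the metal weakened each other's hold, and that the phosphine arms and the amine pushed H3 further towards leaving, with the carbon monoxide only partly offsetting this, which led it to expect a modest barrier. It reasoned that N4-H4 could hold O5 by a hydrogen bond that strengthened as charge gathered there, without H4 moving in this step and without the ketone first attaching to the metal. It judged C6 slightly less electrophilic for its methyl-bearing ring, and it expected the crowded neighbouring carbon with its ring groups to add some steric cost, though it thought those electron-poor groups favoured the developing alkoxide. It reasoned that parting charges in the gas phase was normally costly, but that the ions stayed in contact, with O5 held by H4 and near the cationic metal and its open site, which placed the end only slightly above the start. It expected a somewhat early saddle point, with Ru3-H3 moderately stretched and C6-H3 still long, as the hydride was loose and the step nearly thermoneutral.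

Now I turn to the calculation. OrbMol v2 approximates ωB97M-V/def2-TZVPD, and a small network taught at this level on like steps corrected its electronic energies. Zero-point energy is not part of the electronic energies, and a hydrogen moves in this step. Barriers count from the starting form, in gas-phase electronic energy. I find a saddle point 8.9 kcal/mol above the start. The start is one located arrangement of the partners, in one conformer, which need not be the lowest. The step ends 4.0 kcal/mol above its start. From the end I read a barrier that comes to 4.9 kcal/mol for the way back. I hold the forecast against these energies. The guess for the barrier, 10.0 kcal/mol, came out 1.1 kcal/mol too high. For end minus start the forecast stood at 3.0 kcal/mol, 1.0 kcal/mol too low.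

Next I take the geometry. No bond lengths are given for the start and the end, as too few were checked. I begin with the amine side. O5···H4 is 2.14 Å at the saddle. At the transition state N4-H4 measures 1.02 Å. The angle N4-H4-O5 measures 141° at the saddle. Ru3-N4 is 2.18 Å at the saddle. Then I look at the ketone. At the transition state O5-C6 measures 1.25 Å. Last comes the moving hydride. The angle Ru3-H3-C6 is 143° in the transition structure. C6-H3 is 1.63 Å at the saddle. Ru3-H3 is 1.77 Å at the saddle point. The guess for C6-H3 at the transition state, 1.60 Å, was 0.03 Å too short. The guess for Ru3-H3 at the saddle point, 1.85 Å, was 0.08 Å too long.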